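At the reactant end of the path stands a single open-chain molecule, `CO[C:1](=[O:4])[N-:8][N+:3]#[C:9]c1ccccc1F`. Read from the alkoxycarbonyl group, its chain runs through C1, N8, N3 and C9. C1 is the carbonyl carbon: it carries the methoxy group, is double-bonded to O4 and is joined to N8. N8 bears the negative formal charge and N3 the positive one, and N3 is triply bonded to C9, which holds the fluorophenyl ring. The reaction as drawn, with labels on its reacting atoms, is `CO[C:1](=[O:4])[N-:8][N+:3]#[C:9]c1ccccc1F>>CO[c:1]1[o:4][c:9](-c2ccccc2F)[n:3][n:8]1`. The step drawn here, read from left to right, is a ring closure of an N-acyl nitrile imine to a 1,3,4-oxadiazole. The ring closes through the carbonyl oxygen of the alkoxycarbonyl group on nitrogen, not through that group's alkoxy oxygen. The product, `COc1nnc(-c2ccccc2F)o1`, holds a five-membered ring, and its atoms carry no formal charge.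

The bond orders are of Wiberg's kind, in the IAO basis. The one bond drawn as new is C9-O4, which closes the ring. In the drawings, C1-O4 drops to a single bond and N8-C1 rises to a double bond, while C9-N3, triple on the left, is a ring bond on the right. What the drawings leave open is the height of the path, the place of the transition state on it and the progress of C9-O4 there.

Here the level is B3LYP-D3(BJ)/def2-SVP in the gas phase, energies are told in electronic energy and a barrier is measured from the minimum at the reactant end of the path, save where something else is named. The atoms to watch along the path are C9 and O4, the two ends of the new bond: at 1% of the stretch of the path in which the bonds change, the electronic energy at B3LYP-D3(BJ)/def2-SVP in the gas phase is 7.3 kcal/mol above the minimum at the reactant end of the path, with C9-O4 at 2.53 Å (bond order 0.09).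

Where does the transition state lie? The transition state is reached at 35% of the stretch of the path in which the bonds change. How high is the transition state? The climb comes out as a barrier of 9.5 kcal/mol at B3LYP-D3(BJ)/def2-SVP in the gas phase, in electronic energy, above the minimum at the reactant end of the path. Beside it stands a barrier of 7.4 kcal/mol at ωB97M-V/def2-TZVP//B3LYP-D3(BJ)/def2-SVP in the gas phase, in electronic energy, above the minimum at the reactant end of the path. How far has the forming bond come at the transition state? Early or late is judged here by the bond order: the forming bond has come 21% of its way at the transition state (early under 40%, late over 60%), which makes it early; the place on the way, in per cent of the stretch, is a second measure. At what place in the stretch has C9-O4 made half of its change? C9-O4 has made half of its change by 62% of the stretch of the path in which the bonds change. The path has a single stage.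

C9-O4 is again the bond to look at: at 98% of the stretch of the path in which the bonds change, the electronic energy at B3LYP-D3(BJ)/def2-SVP in the gas phase is 13.5 kcal/mol below the minimum at the reactant end of the path, with C9-O4 at 1.47 Å (bond order 0.96). At 98% of that stretch the path is not yet at its end: the energy there lies 8.4 kcal/mol above the minimum at the product end of the path. The step has a -21.9 kcal/mol reaction energy at B3LYP-D3(BJ)/def2-SVP in the gas phase, in electronic energy, between the minima at the two ends of the path. On the same geometries the more reliable ωB97M-V/def2-TZVP gives this step a reaction energy of -31.2 kcal/mol.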